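Which bonds have to be made and broken in `FC(F)(F)c1ccc([N:8]=[N+:4]=[N-:1])cc1.C[C:5]#[C:2]CO>>C[c:5]1[n:8](-c2ccc(C(F)(F)F)cc2)[n:4][n:1][c:2]1CO`?

As drawn, from left to right, this step is a 1,3-dipolar cycloaddition of an azide to an alkyne.

Two bonds have to be made: N8-C5 and N1-C2. No drawn bond has to be broken outright. N8-N4 and N4-N1 are drawn as double bonds in the azide and as ring bonds in the product, and C5-C2 is drawn as a triple bond in the alkyne and as a ring bond in the product.

Now look at the two molecules. The azide, `[N-:1]=[N+:4]=[N:8]c1ccc(C(F)(F)F)cc1`, is a chain of three nitrogen atoms: N8, N4 and N1. N8 carries a benzene ring, and that ring has a trifluoromethyl group para to N8. N4, the middle atom, carries the formal positive charge. N1, the free end of the chain, carries the formal negative charge and has no substituent.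

The alkyne, `C[C:5]#[C:2]CO`, is a small alcohol with its triple bond inside a chain of four carbon atoms. C5 carries a methyl group, and C2 carries a hydroxymethyl group.

What is new in the product, `C[c:5]1[c:2](CO)[n:1][n:4][n:8]1-c1ccc(C(F)(F)F)cc1`, is a five-membered triazole ring, built from the three nitrogen atoms and the two alkyne carbons. In it, the aryl-bearing N8 is bonded to the methyl-bearing C5, and N1 is bonded to the hydroxymethyl-bearing C2.

In this class two molecules meet at the saddle point; its barriers here are measured from the separated molecules, at B3LYP-D3(BJ)/def2-SVP, gas phase, on that level's own geometries and harmonic frequencies. The zero-point energy is the vibrational energy left at absolute zero; the saddle point's share less the starting point's is added to the electronic barrier. This step's barrier goes from 12.3 kcal/mol in electronic energy to 13.4 kcal/mol with zero-point energy: by +1.1 kcal/mol. Over 177 counted steps of the class: a median correction of +0.7 kcal/mol, +0.5 kcal/mol to +0.9 kcal/mol for four in five; this step's correction lies over that range. The rule to carry over: electronic barrier plus 0.7 kcal/mol gives the barrier with zero-point energy, within 0.2 kcal/mol for at least four in five counted steps. Here: 13.0 kcal/mol by the sum, 13.4 kcal/mol by the calculation: 0.4 kcal/mol apart, outside the margin. On the same geometries the more reliable ωB97M-V/def2-TZVP gives this step an electronic barrier of 19.3 kcal/mol.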